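I start with what is drawn: `COC(=O)O[C:8]1=[CH:1][C@H:7](C)[S:9](=O)(=O)[CH2:3]1`. The ring has five members. Sulfur sits in it and bears two oxygens. One carbon next to sulfur, C3, is a plain methylene. The other, C7, carries a methyl group and one hydrogen, and it is a stereocentre. C7 is joined to C1, and C1 is doubly bonded to C8. C8 carries the oxygen of the methyl carbonate group and is joined to C3.

Now the bonds. C7-S9 breaks. C3-S9 breaks. Two bonds break, and S9 leaves with its oxygens as `O=S=O`. C7-C1 rises to a double bond. C8-C3 rises to a double bond. C1-C8 drops to a single bond. The open chain is a diene with the carbonate group on C8.

Here is the fork. The bond changes are identical on both paths. Only the E or Z arrangement at C7-C1 tells them apart. One path ends in the E-alkene `C=C(/C=C/C)OC(=O)OC`. The other ends in the Z-alkene `C=C(/C=C\C)OC(=O)OC`.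

The forecaster reasoned that the two ends would turn in a disrotatory sense. The forecaster reasoned that C3 would make no demand, since only hydrogens sit there. The forecaster pictured the methyl on C7 turning outward on the E-alkene path. It pictured the same methyl turning inward on the Z-alkene path. It mistakenly thought that this inward methyl should press against the hydrogen on C1 as the ring flattens, but an inward methyl turns away from that hydrogen and towards the inner hydrogen on C3. The forecaster thought that both paths would share the same electronic demand. It reasoned that the difference would come down to the inward methyl. The forecaster expected that the E-alkene path would have the lower barrier. It also guessed a definite size for the gap.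

Now I turn to energies: energies are given in electronic energy at ωB97M-V/def2-TZVP//B3LYP-D3(BJ)/def2-SVP in the gas phase, unless something else is named, and a barrier is counted from the reactant at its lowest located minimum. The blind forecast that the E-alkene path would have the lower barrier holds: the barrier in electronic energy above the reactant at its lowest located minimum at ωB97M-V/def2-TZVP//B3LYP-D3(BJ)/def2-SVP in the gas phase on the E-alkene path, 31.9 kcal/mol, is lower than that on the Z-alkene path, 37.1 kcal/mol. On the margin, the blind forecast of 3.0 kcal/mol for the gap by which the E-alkene path would lie below the other, both barriers taken in electronic energy above the reactant at its lowest located minimum at ωB97M-V/def2-TZVP//B3LYP-D3(BJ)/def2-SVP in the gas phase, came out 2.2 kcal/mol too small.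

In the calculation, the barrier in electronic energy above the reactant at its lowest located minimum at ωB97M-V/def2-TZVP//B3LYP-D3(BJ)/def2-SVP in the gas phase of the Z-alkene path lies 5.2 kcal/mol above that of the E-alkene path. The E-alkene path is favoured over the Z-alkene path, of the paths computed.

Now I go to the saddle points. I fix my terms before reading them: bond orders are Wiberg bond orders in the IAO basis and charges are IAO charges, at B3LYP-D3(BJ)/def2-SVP. The transition state is central in both paths. I take the Z-alkene path and look at its two breaking bonds: C7-S9 at the Z-alkene transition state, 2.46 Å, is longer than C3-S9, 2.26 Å. Then I take the E-alkene path: C7-S9 at the E-alkene transition state, 2.45 Å, is longer than C3-S9, 2.16 Å. I ask what the paths share. The two paths are about the same in the C7-S9 distance, the charge on C7 and the charge on C3, all at the transition state. I check the sulfur next. S9 carries 1.49 e on S9 at the Z-alkene transition state and 1.51 e on S9 at the E-alkene transition state. Then I set one bond across the pair: C3-S9 at the E-alkene transition state, 2.16 Å, is shorter than that bond at the Z-alkene transition state, 2.26 Å.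

Does the C3-S9 distance at the transition state go along with the barrier here?

In this pair the lower barrier in electronic energy above the reactant at its lowest located minimum at ωB97M-V/def2-TZVP//B3LYP-D3(BJ)/def2-SVP in the gas phase goes with the shorter C3-S9 distance at the transition state.

Now the reaction energies. The reaction energy in electronic energy between the separate, relaxed molecules of the two sides at ωB97M-V/def2-TZVP//B3LYP-D3(BJ)/def2-SVP in the gas phase on the Z-alkene path, 17.8 kcal/mol, is higher than that on the E-alkene path, 15.9 kcal/mol. One more pair of barriers remains. The barrier in electronic energy above the reactant at its lowest located minimum at B3LYP-D3(BJ)/def2-SVP in the gas phase on the E-alkene path, 19.2 kcal/mol, is lower than that on the Z-alkene path, 22.9 kcal/mol.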